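`Br[C:2]([CH:9]=[CH2:3])=[CH2:6].FC[CH:8]=[O:7]`

Six atoms form the ring in which the bonds change, C3, C9, C2, C6, O7 and C8, in this step: `Br[C:2]([CH:9]=[CH2:3])=[CH2:6].FC[CH:8]=[O:7]>>FC[C@H:8]1[CH2:3][CH:9]=[C:2](Br)[CH2:6][O:7]1`. Four of them belong to the diene `[CH2:3]=[CH:9][C:2](=[CH2:6])Br`, namely C3, C9, C2 and C6. The other two, C8 and O7, belong to the heterodienophile `O=CCF`. As drawn, from left to right, this step is a hetero-Diels-Alder reaction of a diene with a heterodienophile.

What must change can be read from the two sides of the arrow. C3-C8 is a new bond, and C6-O7 is a new bond. C3-C9 drops to a single bond, and so does C2-C6. C8-O7 drops to a single bond as well, while C9-C2 rises to a double bond. The product `FC[C@H:8]1[CH2:3][CH:9]=[C:2](Br)[CH2:6][O:7]1` is a six-membered ring of five carbons and one oxygen, with the bromine still on C2 and the fluoromethyl group on C8.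

How high is the saddle point between these two ends? One saddle point can be quoted with several numbers, so the convention comes ahead of the value. For a start, energies are given in electronic energy at ωB97M-V/def2-TZVP//B3LYP-D3(BJ)/def2-SVP in the gas phase and a barrier is counted from the separated molecules, unless something else is named. On that convention the step has a 23.3 kcal/mol barrier at ωB97M-V/def2-TZVP//B3LYP-D3(BJ)/def2-SVP in the gas phase, in electronic energy, above the separated molecules.

From where else can the count begin? Two partners offer two starting points: the separated molecules, and the complex that they form at the reactant end of the path. The second starting point gives a 25.5 kcal/mol barrier at ωB97M-V/def2-TZVP//B3LYP-D3(BJ)/def2-SVP in the gas phase, in electronic energy, above the complex of the two partners.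

What becomes of the barrier when the structures stay and the level of theory changes? Keeping the structures of the saddle point and of the minima on both sides as B3LYP-D3(BJ)/def2-SVP gave them, the barrier in electronic energy above the separated molecules in the gas phase is 17.0 kcal/mol at B3LYP-D3(BJ)/def2-SVP, 23.3 kcal/mol at B3LYP/6-31G(d), 18.4 kcal/mol at PBE0-D3(BJ)/def2-TZVP, 20.4 kcal/mol at ωB97X-D/def2-SVP and 23.3 kcal/mol at ωB97M-V/def2-TZVP.

How far does each level stand from the one that supplied the geometries? Three shifts answer this, taken one at a time. To begin, in electronic energy in the gas phase, the change from B3LYP-D3(BJ)/def2-SVP to B3LYP/6-31G(d)//B3LYP-D3(BJ)/def2-SVP raises the barrier, counted from the separated molecules, by 6.3 kcal/mol. Next, in electronic energy in the gas phase, the change from B3LYP-D3(BJ)/def2-SVP to PBE0-D3(BJ)/def2-TZVP//B3LYP-D3(BJ)/def2-SVP raises the barrier, counted from the separated molecules, by 1.4 kcal/mol. Then, in electronic energy in the gas phase, the change from B3LYP-D3(BJ)/def2-SVP to ωB97X-D/def2-SVP//B3LYP-D3(BJ)/def2-SVP raises the barrier, counted from the separated molecules, by 3.4 kcal/mol.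

What does a surrounding continuum do to the count? Four treatments address this, two for each of two solvents. With the polar solvent, the barrier, counted from the separated molecules, rises by 1.4 kcal/mol on the way from the gas phase into a conductor-like polarizable continuum model of acetonitrile, at B3LYP-D3(BJ)/def2-SVP, in electronic energy. Its second treatment comes next: the barrier, counted from the separated molecules, moves by 0.7 kcal/mol on the way from the gas phase into the SMD (solvation model based on density) continuum model of acetonitrile, at B3LYP-D3(BJ)/def2-SVP, in electronic energy: the two values count as about the same. Turning to the other solvent, the barrier, counted from the separated molecules, moves by 0.8 kcal/mol on the way from the gas phase into a conductor-like polarizable continuum model of toluene, at B3LYP-D3(BJ)/def2-SVP, in electronic energy: the two values count as about the same. Its second treatment closes the series: the barrier, counted from the separated molecules, moves by 0.3 kcal/mol on the way from the gas phase into the SMD (solvation model based on density) continuum model of toluene, at B3LYP-D3(BJ)/def2-SVP, in electronic energy: the two values count as about the same.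

Where does the step lead, once both new bonds stand in the ring?

The step has a reaction energy of -27.0 kcal/mol at ωB97M-V/def2-TZVP//B3LYP-D3(BJ)/def2-SVP in the gas phase, in electronic energy, between the minima at the two ends of the path. It also has a reaction energy of -26.1 kcal/mol at B3LYP-D3(BJ)/def2-SVP in the gas phase, in electronic energy, between the minima at the two ends of the path.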